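Notes to self on the ethyl shift in the nitrone. Start at the reactant end of the path, with every bond still as drawn: `C/[CH:3]=[N+:4](\[O-:6])[CH2:7]C`. C3 is doubly bonded to N4, N4 carries the formal positive charge, O6 the negative one, and the methylene carbon C7 of the ethyl group hangs on N4. The product is `C[CH:3]([N:4]=[O:6])[CH2:7]C`, where C7 sits on C3 and the nitrogen is left with only C3 and O6 as neighbours.

Reading the two drawings against each other gives the list of changes. C3-C7 forms. C7-N4 breaks. N4-O6 rises to a double bond, and C3-N4 drops to a single bond. So the ethyl group walks from nitrogen to the neighbouring carbon. C3, N4 and C7 make up a three-membered ring at the transition state, and N4-O6 lies outside that ring.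

Questions to carry along. Where on the path does the transition state lie? How long are C3-C7 and C7-N4 there, and what are their bond orders? How high is the barrier? Does the path have any stop on the way?

Conventions, once, so I do not have to look them up again: bond orders are Wiberg bond orders in the IAO basis, and barriers are counted from the minimum at the reactant end of the path; unless something else is named they are given in electronic energy, in the gas phase, at B3LYP-D3(BJ)/def2-SVP.

On the stop question, the path runs in one stage.

Now to the top of the climb, where the thing to look at is C7, held between the nitrogen it comes from and the carbon it goes to. In the calculation, at 47% of the stretch of the path in which the bonds change the electronic energy at B3LYP-D3(BJ)/def2-SVP in the gas phase is 58.7 kcal/mol above the minimum at the reactant end of the path, with C3-C7 at 2.22 Å (bond order 0.36), C7-N4 at 2.05 Å (0.34). How do the two bonds to C7 compare in their progress? At the transition state, C3-C7 is less advanced than C7-N4. Each bond also has its own midpoint on the path: C7-N4 reaches half of its change at 38% of the stretch of the path in which the bonds change, and C3-C7 reaches half of its change at 55% of that stretch. On the location question, judged by how far the bond changes have come, the transition state is central.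

The height, then. The path's own level yields a barrier of 58.7 kcal/mol in electronic energy above the minimum at the reactant end of the path at B3LYP-D3(BJ)/def2-SVP in the gas phase. A single-point check on the same geometry comes out as a barrier of 59.1 kcal/mol in electronic energy above the minimum at the reactant end of the path at ωB97M-V/def2-TZVP//B3LYP-D3(BJ)/def2-SVP in the gas phase.

Next thing to look at is the product end of the stretch. What is left of the contact between C7 and the nitrogen, and how does the new carbon-carbon distance stand? The computed path says that at 97% of the stretch of the path in which the bonds change the electronic energy at B3LYP-D3(BJ)/def2-SVP in the gas phase is 28.1 kcal/mol above the minimum at the reactant end of the path, with C3-C7 at 1.69 Å (bond order 0.90), C7-N4 at 2.28 Å (0.05).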